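Look at the drawing first: `CC(C)[C:8]#[N+:9][O-:6].FC(F)(F)[C:5]#[CH:2]>>CC(C)[c:8]1[n:9][o:6][cH:2][c:5]1C(F)(F)F`. The left-hand partner is the nitrile oxide `CC(C)[C:8]#[N+:9][O-:6]`, with an isopropyl group on C8 and then N9 and O6 in a row. The alkyne `[CH:2]#[C:5]C(F)(F)F` has a hydrogen on C2 and a trifluoromethyl group on C5. Its counterpart in the second reaction is `[CH:2]#[C:5]SC`, with a methylthio group on C5 and the rest the same. Two bonds form, C8-C5 and O6-C2, and they close the five-membered ring of the product. The one change thus sits on an atom that gains a bond, and the varied group stays on C5 in the ring, next to the carbon that bears the isopropyl group.

From the structures one would expect the two groups to pull the triple bond in opposite directions. The forecaster pictured the nitrile oxide with a nucleophilic oxygen and an electrophilic carbon. It reasoned that the trifluoromethyl group would lower the alkyne's empty orbital and would concentrate it on C2. It thought that this would shrink the energy gap to the filled orbital of the nitrile oxide. The forecaster argued that the methylthio group would act as a donor and would concentrate the alkyne's raised filled orbital on C2. That should invite C8 toward C2 and work against the pairing drawn here. The forecaster concluded that the trifluoromethyl member should have the lower barrier, and it guessed how wide the gap would be.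

Energies are given in electronic energy at ωB97M-V/def2-TZVP//B3LYP-D3(BJ)/def2-SVP in the gas phase and a barrier is counted from the separated molecules, unless something else is named. The blind forecast that the trifluoromethyl member would have the lower barrier holds: the barrier in electronic energy above the separated molecules at ωB97M-V/def2-TZVP//B3LYP-D3(BJ)/def2-SVP in the gas phase for the methylthio member, 12.6 kcal/mol, is higher than that for the trifluoromethyl member, 9.5 kcal/mol. Turning to the size of the difference, the blind forecast of 3.0 kcal/mol for the gap by which the trifluoromethyl member would lie below the other, both barriers taken in electronic energy above the separated molecules at ωB97M-V/def2-TZVP//B3LYP-D3(BJ)/def2-SVP in the gas phase, came out 0.1 kcal/mol too small, which counts as a hit. Set side by side, the barrier in electronic energy above the separated molecules at ωB97M-V/def2-TZVP//B3LYP-D3(BJ)/def2-SVP in the gas phase of the methylthio member lies 3.1 kcal/mol above that of the trifluoromethyl member. For a second view of the same step, the barrier in electronic energy above the separated molecules at B3LYP-D3(BJ)/def2-SVP in the gas phase for the methylthio member, 8.1 kcal/mol, is higher than that for the trifluoromethyl member, 4.7 kcal/mol.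

Next come the two transition states. The charges are IAO charges and the bond orders are of Wiberg's kind, in the IAO basis, at B3LYP-D3(BJ)/def2-SVP. C5 carries the varied group. The bond to look at next is C8-C5, then O6-C2. At the transition state of the trifluoromethyl member, C8-C5 and O6-C2 are about equally far along, and at the transition state of the methylthio member, C8-C5 and O6-C2 are about equally far along. The two members are about the same in the share of its change in bond order that C8-C5 has made, the share of its change in bond order that O6-C2 has made, the charge on C8 and the charge on O6, all at the transition state. On the position along the path, the transition state is early in both members.

Two atoms remain, the carbons of the former triple bond. C5 bears the varied group, and there the charge on C5 at the transition state of the trifluoromethyl member, -0.15 e, is more positive than that at the transition state of the methylthio member, -0.24 e. On C2, the end that carries the hydrogen, the charge on C2 at the transition state of the trifluoromethyl member, -0.11 e, is more positive than that at the transition state of the methylthio member, -0.20 e. Now to where the step ends, in the finished ring. The reaction energy in electronic energy between the separate, relaxed molecules of the two sides at ωB97M-V/def2-TZVP//B3LYP-D3(BJ)/def2-SVP in the gas phase for the methylthio member, -82.6 kcal/mol, is higher than that for the trifluoromethyl member, -89.6 kcal/mol. Does the charge on C2 at the transition state go along with the barrier?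

In this pair the lower barrier in electronic energy above the separated molecules at ωB97M-V/def2-TZVP//B3LYP-D3(BJ)/def2-SVP in the gas phase goes with the less negative charge on C2 at the transition state.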